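Let us put the step on the board: `CC(=O)/[N:7]=[C:4](\[S-])[NH+:5]1CCCC1.[OH2:6]>>CC(=O)[NH:7][C:4](=S)[N:5]1CCCC1.[OH2:6]`. Four bonds change as drawn: H5-N5 and O6-H6 break, H5-O6 and N7-H6 form. H5 starts on the ring nitrogen N5, which bears the positive formal charge, and the negative formal charge stands on the sulfur attached to C4. The water molecule hands H6 to N7 and takes up the former H5 on O6. N7-C4 drops to a single bond, and the bond from C4 to sulfur rises to a double bond. The acetyl group stays on N7 throughout, and C4 keeps its bonds to N5, N7 and sulfur. The step drawn here, read from left to right, is a proton transfer step of an addition of a nitrogen nucleophile to a heterocumulene (the proton moves in the zwitterion over one relay molecule).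

Which number do we call the barrier of this one saddle point? How far does that number move when the kind of energy changes, and how far when the method changes on the same geometries?

Let us fix the ground rule: energies are given in electronic energy at ωB97M-V/def2-TZVP//B3LYP-D3(BJ)/ma-def2-SVP (with p functions on hydrogen) in a conductor-like polarizable continuum model of water and a barrier is counted from the separated molecules, unless something else is named; the geometries were optimised in that medium too. On that footing the calculation gives a barrier that comes to 8.0 kcal/mol above the separated molecules, in electronic energy at ωB97M-V/def2-TZVP//B3LYP-D3(BJ)/ma-def2-SVP (with p functions on hydrogen) in a conductor-like polarizable continuum model of water.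

Now we walk through the kinds of energy, starting from this bare figure, and the zero-point term comes next. The board now shows a barrier that comes to 6.5 kcal/mol above the separated molecules, in electronic energy with zero-point energy at ωB97M-V/def2-TZVP//B3LYP-D3(BJ)/ma-def2-SVP (with p functions on hydrogen) in a conductor-like polarizable continuum model of water. Enthalpy is the next line, and we write down a barrier that comes to 5.0 kcal/mol above the separated molecules, in enthalpy at ωB97M-V/def2-TZVP//B3LYP-D3(BJ)/ma-def2-SVP (with p functions on hydrogen) in a conductor-like polarizable continuum model of water. Then comes free energy, and the harmonic treatment gives a barrier that comes to 17.4 kcal/mol above the separated molecules, in free energy (harmonic, 1 atm) at ωB97M-V/def2-TZVP//B3LYP-D3(BJ)/ma-def2-SVP (with p functions on hydrogen) in a conductor-like polarizable continuum model of water.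

The treatment of low modes after Grimme gives each vibration an entropy between that of a harmonic oscillator and that of a free rotor, the closer to the rotor the softer the vibration, and it leaves zero-point energy and enthalpy harmonic. With that treatment we write a barrier that comes to 17.1 kcal/mol above the separated molecules, in free energy (low modes after Grimme, 1 atm) at ωB97M-V/def2-TZVP//B3LYP-D3(BJ)/ma-def2-SVP (with p functions on hydrogen) in a conductor-like polarizable continuum model of water.

The standard state is the remaining entry in this column. The harmonic modes give a barrier that comes to 15.5 kcal/mol above the separated molecules, in free energy (harmonic, 1 M) at ωB97M-V/def2-TZVP//B3LYP-D3(BJ)/ma-def2-SVP (with p functions on hydrogen) in a conductor-like polarizable continuum model of water. The low modes after Grimme give a barrier that comes to 15.2 kcal/mol above the separated molecules, in free energy (low modes after Grimme, 1 M) at ωB97M-V/def2-TZVP//B3LYP-D3(BJ)/ma-def2-SVP (with p functions on hydrogen) in a conductor-like polarizable continuum model of water.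

Now we hold the geometries still and change the method. Level after level on the same structures (the saddle point and the minima on both sides, from B3LYP-D3(BJ)/ma-def2-SVP (with p functions on hydrogen)), the barrier in electronic energy above the separated molecules in a conductor-like polarizable continuum model of water reads 4.5 kcal/mol at B3LYP-D3(BJ)/ma-def2-SVP (with p functions on hydrogen), 5.7 kcal/mol at B3LYP-D3(BJ)/def2-TZVP, 4.8 kcal/mol at PBE0-D3(BJ)/def2-TZVP, 8.8 kcal/mol at ωB97X-D/def2-TZVP and 8.0 kcal/mol at ωB97M-V/def2-TZVP.

Where does the step lead?

The step has a -15.8 kcal/mol reaction energy between the minima at the two ends of the path, in electronic energy at ωB97M-V/def2-TZVP//B3LYP-D3(BJ)/ma-def2-SVP (with p functions on hydrogen) in a conductor-like polarizable continuum model of water. The path shows a -16.7 kcal/mol reaction energy between the minima at the two ends of the path, in electronic energy at B3LYP-D3(BJ)/ma-def2-SVP (with p functions on hydrogen) in a conductor-like polarizable continuum model of water.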